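`CC[C:4]#[N+:5][O-:2].CCS(=O)(=O)[C:6]#[N:3]`

The ring in which the bonds change runs through five atoms, C4, N5, O2, C6 and N3, in the reaction `CC[C:4]#[N+:5][O-:2].CCS(=O)(=O)[C:6]#[N:3]>>CCS(=O)(=O)[c:6]1[o:2][n:5][c:4](CC)[n:3]1`. In `CC[C:4]#[N+:5][O-:2]`, C4 bears an ethyl group and is triple-bonded to N5, which carries a formal positive charge and is joined to O2, which carries a formal negative charge. In `CCS(=O)(=O)[C:6]#[N:3]`, C6 bears the ethylsulfonyl group and is triple-bonded to N3. Two bonds form, C4-N3 and O2-C6, and they close the ring. The step drawn here, read from left to right, is a 1,3-dipolar cycloaddition of a nitrile oxide to a cyano group. How high is the barrier of this step? What becomes of that number when the kind of energy changes, and what becomes of it when the geometries stay and the level changes?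

Unless something else is named, barriers are counted from the separated molecules and given in electronic energy, in the gas phase, at ωB97M-V/def2-TZVP//B3LYP-D3(BJ)/def2-SVP. The saddle point has a barrier of 7.9 kcal/mol in electronic energy above the separated molecules at ωB97M-V/def2-TZVP//B3LYP-D3(BJ)/def2-SVP in the gas phase. Zero-point energy is the next term to enter, and the step then has a barrier of 8.8 kcal/mol in electronic energy with zero-point energy above the separated molecules at ωB97M-V/def2-TZVP//B3LYP-D3(BJ)/def2-SVP in the gas phase. Enthalpy comes after it, and the saddle point shows a barrier of 8.3 kcal/mol in enthalpy above the separated molecules at ωB97M-V/def2-TZVP//B3LYP-D3(BJ)/def2-SVP in the gas phase. Passing to free energy, with all modes harmonic, the step has a barrier of 21.2 kcal/mol in free energy (harmonic, 1 atm) above the separated molecules at ωB97M-V/def2-TZVP//B3LYP-D3(BJ)/def2-SVP in the gas phase. Once the low modes are treated after Grimme, the step has a barrier of 22.3 kcal/mol in free energy (low modes after Grimme, 1 atm) above the separated molecules at ωB97M-V/def2-TZVP//B3LYP-D3(BJ)/def2-SVP in the gas phase. The standard state of a free energy for dissolved species names the concentration at which each species is taken, a molar scale in place of a pressure. On the molar scale, the harmonic treatment gives a barrier of 19.3 kcal/mol in free energy (harmonic, 1 M) above the separated molecules at ωB97M-V/def2-TZVP//B3LYP-D3(BJ)/def2-SVP in the gas phase. The treatment after Grimme, on that same scale, gives a barrier of 20.4 kcal/mol in free energy (low modes after Grimme, 1 M) above the separated molecules at ωB97M-V/def2-TZVP//B3LYP-D3(BJ)/def2-SVP in the gas phase.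

The kind of energy now returns to electronic, the geometries stay, and the level changes. On the geometries optimised at B3LYP-D3(BJ)/def2-SVP, the saddle point's and those of the minima on both sides, the barrier in electronic energy above the separated molecules in the gas phase comes to 3.5 kcal/mol at B3LYP-D3(BJ)/def2-SVP, 8.2 kcal/mol at B3LYP/6-31G(d), 2.5 kcal/mol at B3LYP-D3(BJ)/6-31G(d), 11.3 kcal/mol at ωB97X-D/def2-TZVP and 7.9 kcal/mol at ωB97M-V/def2-TZVP. Each comparison that follows takes the level of the geometries as its starting point. The step then reads as follows for one level: with B3LYP-D3(BJ)/def2-SVP as the reference, B3LYP/6-31G(d)//B3LYP-D3(BJ)/def2-SVP gives a barrier, counted from the separated molecules, that is 4.7 kcal/mol higher, in electronic energy in the gas phase. For a second level, with B3LYP-D3(BJ)/def2-SVP as the reference, B3LYP-D3(BJ)/6-31G(d)//B3LYP-D3(BJ)/def2-SVP moves the barrier, counted from the separated molecules, by no more than 1.0 kcal/mol, in electronic energy in the gas phase: the two values count as about the same. For a third, with B3LYP-D3(BJ)/def2-SVP as the reference, ωB97X-D/def2-TZVP//B3LYP-D3(BJ)/def2-SVP gives a barrier, counted from the separated molecules, that is 7.8 kcal/mol higher, in electronic energy in the gas phase.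

The path leads to `CC[c:4]1[n:5][o:2][c:6](S(=O)(=O)CC)[n:3]1`, with the ethyl group on C4 and the ethylsulfonyl group on C6 of the closed ring. The step has a reaction energy that comes to -47.5 kcal/mol in electronic energy between the minima at the two ends of the path at B3LYP-D3(BJ)/def2-SVP in the gas phase. The calculation finds a reaction energy that comes to -52.9 kcal/mol in electronic energy between the minima at the two ends of the path at ωB97M-V/def2-TZVP//B3LYP-D3(BJ)/def2-SVP in the gas phase.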